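`C[N+:1](=[CH2:9])[CH2-:8].OC[C:7]#[CH:3]`

One group separates these two reactions: the varied position on C9 holds a hydrogen in the hydrogen member and a vinyl group in the vinyl member, and nothing else in the structures differs. The hydrogen member is drawn as `C[N+:1](=[CH2:9])[CH2-:8].OC[C:7]#[CH:3]>>C[N:1]1[CH2:9][CH:3]=[C:7](CO)[CH2:8]1`, the vinyl member as `C=C/[CH:9]=[N+:1](/C)[CH2-:8].OC[C:7]#[CH:3]>>C=C[C@H:9]1[N:1](C)[CH2:8][C:7](CO)=[CH:3]1`. In both, the other reactant is the alkyne `[CH:3]#[C:7]CO`, and its two carbons C3 and C7 meet the two end carbons of the unit C9, N1, C8.

The bond changes can be read from the drawings. C9-C3 forms, C8-C7 forms, C3-C7 drops from a triple to a double bond, and C9-N1 drops to a single bond. A ring of five atoms closes through N1. C9 is an atom that gains a bond, and the vinyl group stands directly on it. C8, the other end, lies two bonds from C9 by way of N1, and it carries the same groups in both members.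

Three questions are open. How high is the barrier in each member? What happens at the transition state to C9-C3, the bond at the changed atom? What happens to C8-C7, at the end that carries no change?

Here the level is ωB97M-V/def2-TZVP//B3LYP-D3(BJ)/def2-SVP in the gas phase, energies are told in electronic energy and a barrier is measured from the separated molecules, save where something else is named. In the calculation, going from the hydrogen member to the vinyl member raises the barrier in electronic energy above the separated molecules at ωB97M-V/def2-TZVP//B3LYP-D3(BJ)/def2-SVP in the gas phase by 2.1 kcal/mol, from -2.4 kcal/mol to -0.3 kcal/mol.

Now the transition states, beginning at the atom that carries the group. How long is C9-C3 in each? C9-C3 at the transition state of the hydrogen member, 2.56 Å, is longer than that bond at the transition state of the vinyl member, 2.51 Å. And how long is C8-C7, the bond at the other end? C8-C7 at the transition state of the hydrogen member, 2.57 Å, is longer than that bond at the transition state of the vinyl member, 2.38 Å. Within each member, C9-C3 at the transition state of the hydrogen member, 2.56 Å, and C8-C7, 2.57 Å, are about the same, and C9-C3 at the transition state of the vinyl member, 2.51 Å, is longer than C8-C7, 2.38 Å.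

In what comes next, the bond orders are of Wiberg's kind, in the IAO basis, at B3LYP-D3(BJ)/def2-SVP. How far have the two forming bonds come? The mean share of their change in bond order that the two forming bonds have made at the transition state of the hydrogen member, 14%, is smaller than that at the transition state of the vinyl member, 20%. Taking each member by itself, C9-C3 and C8-C7 are about equally far along at the transition state of the hydrogen member, and at the transition state of the vinyl member, C8-C7 and C9-C3 are about equally far along. How evenly do the two bonds change? The calculation shows a synchronicity of 0.96 at the transition state of the hydrogen member and a synchronicity of 0.91 at the transition state of the vinyl member. As for the place of the saddle point along the path, the transition state is early in both members.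

The step ends in the rings `CN1CC=C(CO)C1` and `C=C[C@@H]1C=C(CO)CN1C`. Between these two end points and their starting materials, the reaction energy in electronic energy between the separate, relaxed molecules of the two sides at ωB97M-V/def2-TZVP//B3LYP-D3(BJ)/def2-SVP in the gas phase for the vinyl member, -83.8 kcal/mol, is higher than that for the hydrogen member, -88.8 kcal/mol. The pair can also be taken at the level used for the geometries, where the barrier in electronic energy above the separated molecules at B3LYP-D3(BJ)/def2-SVP in the gas phase for the hydrogen member, -4.6 kcal/mol, is lower than that for the vinyl member, -2.0 kcal/mol.

Does the C8-C7 distance at the transition state go along with the barrier in this pair?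

In this pair the lower barrier in electronic energy above the separated molecules at ωB97M-V/def2-TZVP//B3LYP-D3(BJ)/def2-SVP in the gas phase goes with the longer C8-C7 distance at the transition state.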